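Which bonds form and which break when the step `Cc1ccc(C[S@H+:7][SiH2-:6])cc1>>Cc1ccc(C[S:7][SiH3:6])cc1` is read from left to right, and between which named atoms? On the left stands `Cc1ccc(C[S@H+:7][SiH2-:6])cc1`: a para-methylbenzyl group sits on S7, which also bears the hydrogen H7, and Si6, next to S7, carries two hydrogens of its own. On the right stands `Cc1ccc(C[S:7][SiH3:6])cc1`, where the former H7 sits on Si6, which then bears three hydrogens.

As drawn, from left to right, this step is a shift of a hydrogen from sulfur to silicon in the Lewis adduct of a silylene with a single thiol molecule, the second half of the insertion into the S-H bond, computed in the gas phase.

The reactant carries two formal charges, plus on S7 and minus on Si6, and these two charged atoms are direct neighbours. The product carries none. One new bond stands on the product side, Si6-H7, and one bond of the reactant is gone, S7-H7. Counted as drawn, S7 has three bonds on the left and two on the right, while Si6 has three bonds on the left and four on the right. A three-bonded silicon with a negative formal charge holds a lone pair as drawn; on the right, all four valences of Si6 are bonds.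

In this class one molecule becomes another; a reaction energy here is the product side's energy less the reactant side's, taken between the reactant and the product, each at its lowest located minimum; everything here is at B3LYP-D3(BJ)/def2-SVP in the gas phase, the geometries and harmonic frequencies too. This step's reaction energy is -43.5 kcal/mol in electronic energy and -42.7 kcal/mol with zero-point energy: a correction of +0.8 kcal/mol. With the count of molecules unchanged no vibration is won from free motion or lost to it; each vibration holds zero-point energy even at absolute zero, and the correction comes from how stiff the vibrations are on either side. Across all classes, over 17,607 computed steps in which one molecule becomes another (none larger than 26 non-hydrogen atoms), the corrections centre on a median of 0.0 kcal/mol, with four in five between -0.9 kcal/mol and +1.9 kcal/mol; for any such step of a class not counted here the rule by the count of molecules lets the electronic reaction energy stand as the estimate; margin 1.9 kcal/mol. Within the class, over 141 counted steps, the correction has its median at +0.8 kcal/mol; +0.7 kcal/mol to +1.0 kcal/mol holds four of five; the step told here stands inside that range. Knowing the class sharpens the estimate: add 0.8 kcal/mol to the electronic reaction energy of a further step to reach the one with zero-point energy, margin 0.2 kcal/mol, and at least four in five of the counted corrections lie that near the median; it is the correction's spread that the margin measures: how accurate the reaction energy is at this level is another matter. Here the rule by the count of molecules leaves -43.5 kcal/mol as it stands, and the calculation gives -42.7 kcal/mol: a gap of 0.8 kcal/mol, inside that rule's margin of 1.9 kcal/mol. The class's rule on this step: -43.5 kcal/mol plus 0.8 kcal/mol gives -42.7 kcal/mol, which is the computed value to the tenth; here the class's rule comes nearer.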